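Begin with the groups on the reacting atoms. In `C/[N:1]=[CH:5]/N` the carbon C5 carries an amino group and the nitrogen N1 carries a methyl group. In `[H]/[N:8]=[CH:3]\C` the carbon C3 carries a methyl group and the nitrogen N8 carries a hydrogen. C5 and N1 are joined by a double bond, and so are C3 and N8. The reaction as drawn is `[H]/[N:8]=[CH:3]\C.C/[N:1]=[CH:5]/N>>C[N:1]1[C@H:3](C)[NH:8][C@@H:5]1N`. The product as drawn holds a four-membered ring. C5-N8 and N1-C3 are the new bonds. C5-N1 drops to a single bond, and C3-N8 drops to a single bond.

What should happen, judging from these groups? The forecaster reasoned that a synchronous union of two double bonds would be disfavoured. It reasoned that the amino group on C5 would push electron density toward N1. The forecaster concluded that N1 would be the most nucleophilic atom and C3 the most electrophilic site. From the structures one would expect N1 to attack C3, with N8 swinging onto C5 afterward, so N1-C3 should change before C5-N8. The forecaster pictured a path in two stages. It expected N1-C3 to be largely made at the saddle point while C5-N8 would still be long. The forecaster judged that the transition state would be central. It expected a barrier that would have to pay for two lost pi bonds and for separated charge.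

Two conventions come before the numbers. Throughout, energies are given in electronic energy at B3LYP-D3(BJ)/def2-SVP in the gas phase, unless something else is named, and a barrier is counted from the complex of the two partners. Likewise, by bond order is meant the Wiberg bond order in the IAO basis, by charge the IAO charge.

Where do the atoms of C5-N8 and N1-C3 stand near the start of the stretch in which the bonds change? 1% into the stretch of the path in which the bonds change, the electronic energy at B3LYP-D3(BJ)/def2-SVP in the gas phase stands at 28.2 kcal/mol above the complex of the two partners; C5-N8 is 2.38 Å long (bond order 0.03), N1-C3 is 2.23 Å long (0.07).

Where does the transition state lie? The transition state lies at 42% of the stretch of the path in which the bonds change. The blind forecast that the transition state would be central does not hold: judged by how far the bond changes have come, the transition state is early. The atoms to watch there are C5, N8, N1 and C3. 42% into the stretch of the path in which the bonds change, the electronic energy at B3LYP-D3(BJ)/def2-SVP in the gas phase stands at 54.3 kcal/mol above the complex of the two partners; C5-N8 is 2.10 Å long (bond order 0.31), N1-C3 is 1.91 Å long (0.42). The point at 42% of that stretch is not the path's end: its energy stands 51.0 kcal/mol above the minimum at the product end of the path. The calculation gives a 3.3 kcal/mol reaction energy in electronic energy between the minima at the two ends of the path at B3LYP-D3(BJ)/def2-SVP in the gas phase.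

How high is this saddle point? Its height is a barrier of 54.3 kcal/mol in electronic energy above the complex of the two partners at B3LYP-D3(BJ)/def2-SVP in the gas phase. Beside that figure stands a barrier of 54.5 kcal/mol in electronic energy above the complex of the two partners at ωB97M-V/def2-TZVP//B3LYP-D3(BJ)/def2-SVP in the gas phase. The blind forecast of 33.0 kcal/mol for the barrier in electronic energy above the complex of the two partners at B3LYP-D3(BJ)/def2-SVP in the gas phase was 21.3 kcal/mol too low.

The midpoints of N1-C3 and C5-N8 can be placed on the stretch. N1-C3 reaches half of its change at 45% of the stretch of the path in which the bonds change, and C5-N8 reaches half of its change at 51% of that stretch. As for the sequence of the two bonds, the blind forecast that N1-C3 would change before C5-N8 along the path has the numbers leaning in its favour: they put N1-C3 ahead, though not by enough on every measure for a firm call. The forecast that the path would run in two stages does not hold: the path runs in one stage.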